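`CC(=O)c1ccc([C:8]#[N+:3][N-:4][C:9](C)=[CH2:5])cc1>>CC(=O)c1ccc([C:8]2=[N:3][N:4]=[C:9](C)[CH2:5]2)cc1`

`CCC[C:8]#[N+:3][N-:4][C:9](C)=[CH2:5]>>CCC[C:8]1=[N:3][N:4]=[C:9](C)[CH2:5]1`

Taken from left to right as drawn, each of the two reactions is a 1,5-electrocyclisation of an N-vinyl nitrile imine.

The one change between the two structures is the group on C8: a 4-acetylphenyl group in the 4-acetylphenyl member, a propyl group in the propyl member. On the left-hand side of each reaction stands an open chain in which C8 is triple-bonded to N3, N3 carries a formal positive charge, N4 carries a formal negative charge, and C9 is double-bonded to the methylene end C5. On the right-hand side stands a neutral five-membered ring with two neighbouring nitrogen atoms. Its atoms are linked in the sequence C8, N3, N4, C9, C5 and back to C8. The right-hand side has one bond that the left-hand side lacks: C8-C5 forms and closes the ring. C8-N3, triple on the left-hand side, drops to a double bond, N4-C9 rises to a double bond, and C9-C5 drops to a single bond. The two formal charges are gone, and no bond breaks. The changed group is attached directly to C8, an atom whose bonds change, on both sides: C8 is a carbon of the triple bond on the left-hand side and a ring atom on the right-hand side. In the 4-acetylphenyl member a carbon of the phenyl ring is bonded to C8, and the acetyl group stands para to that carbon, bonded to none of the atoms whose bonds change. In the propyl member a terminal carbon of the three-carbon chain is bonded to C8.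

The level B3LYP-D3(BJ)/def2-SVP and electronic energy are common to the four reaction energies; in the solvent model no structure is relaxed again: reactants and products stand as optimised in the gas phase; right-hand side less left-hand side, taken between the reactant and the product, each at its lowest located minimum: that is either member's reaction energy; two reaction energies within 1.0 kcal/mol of each other are too close to call; otherwise the more negative one is named as the lower.

The 4-acetylphenyl member has a reaction energy of -40.1 kcal/mol in the gas phase, the propyl member one of -38.9 kcal/mol; the two differ by 1.2 kcal/mol, with the 4-acetylphenyl member the lower.

Taken in a conductor-like polarizable continuum model of toluene, the reaction energy is -42.4 kcal/mol in the 4-acetylphenyl member's case and -40.9 kcal/mol in the propyl member's: the 4-acetylphenyl member is lower in reaction energy by 1.5 kcal/mol.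

The difference, the propyl member's reaction energy less the 4-acetylphenyl member's, is what a formal exchange would cost or give: the propyl member's reaction forwards together with the 4-acetylphenyl member's backwards.

The 4-acetylphenyl member's reaction energy shifts by -2.3 kcal/mol between the gas phase and the conductor-like model of toluene; the propyl member's shifts by -2.0 kcal/mol; the difference was +1.2 kcal/mol and becomes +1.5 kcal/mol: a change of 0.3 kcal/mol.

From 59 reactions of this class 86 pairs were formed and counted: one reaction energy shifts by 1.7 kcal/mol and a pair's difference by 0.3 kcal/mol (median sizes); in eight pairs out of ten the difference changes by 0.5 kcal/mol at most; a lower member is named in the gas phase in 54 pairs; in the conductor-like model of toluene that member stays lower in 49, gives way in none, and the call is too close in 5; this pair is one of the pairs counted for the class.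

Given a further pair from this class, the difference in the gas phase serves as the estimate in the conductor-like model of toluene, to within 0.5 kcal/mol eight times out of ten; the lower member stays the lower in 49 of 54 pairs that can be ranked; one reaction energy alone shifts by 1.7 kcal/mol in the median, at least double the 0.3 kcal/mol of a difference; agreement between the two settings is counted; the accuracy of the continuum model is a separate matter.

This pair: a change of 0.3 kcal/mol in the difference, within the 0.5 kcal/mol that covers eight pairs in ten; the 4-acetylphenyl member stays the lower member, in the gas phase and in the conductor-like model of toluene.

How often such an estimate holds was counted on some computed cases of the class; for further cases it may hold less often.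

The gas-phase reaction energies are better taken from ωB97M-V/def2-TZVP, which on the same geometries gives -52.0 kcal/mol for the 4-acetylphenyl member and -49.5 kcal/mol for the propyl member.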